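Start with what sits on the reacting atoms in `C/[N+:6]([O-:1])=[CH:9]/c1ccccc1F.FC(F)(F)OC[C:8]#[CH:5]>>C[N:6]1[O:1][C:8](COC(F)(F)F)=[CH:5][C@@H:9]1c1ccccc1F`. C9 carries the ortho-fluorophenyl group and one hydrogen, and it is double-bonded to N6. N6 bears a methyl group and O1, which has the negative charge. On the alkyne, C5 carries only hydrogen, while C8 carries the trifluoromethoxymethyl group.

As drawn, from left to right, this step is a 1,3-dipolar cycloaddition of a nitrone to an alkyne.

C9-C5 forms and O1-C8 forms, and a ring of five atoms closes. C9-N6 drops to a single bond, and C5-C8 drops to a double bond.

The forecaster reasoned that the group on C8 should make the alkyne a slightly better acceptor and trim the barrier. It expected the fluorophenyl group on C9 to add cost in the transition state and to stabilise the nitrone by conjugation. Both effects should push the barrier back up. The forecaster concluded that the barrier would sit in the usual range for a nitrone and an alkyne. For the overall energy, the forecaster reasoned that two pi bonds would be traded for two new single bonds. It expected an alkyne to release more than an alkene would. It also expected the lost conjugation between nitrone and aryl ring to give some of that back.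

To put numbers on this, unless the sentence names something else, read every energy as electronic energy at ωB97M-V/def2-TZVP on geometries from B3LYP-D3(BJ)/def2-SVP in the gas phase and every barrier as measured from the separated molecules. The calculation gives a barrier of 11.3 kcal/mol at ωB97M-V/def2-TZVP//B3LYP-D3(BJ)/def2-SVP in the gas phase, in electronic energy, above the separated molecules. Concerning the height of this climb, the blind forecast of 17.0 kcal/mol for the barrier in electronic energy above the separated molecules at ωB97M-V/def2-TZVP//B3LYP-D3(BJ)/def2-SVP in the gas phase came out 5.7 kcal/mol too high.

That is one way of quoting the saddle point. Next in line is a barrier of 11.9 kcal/mol at ωB97M-V/def2-TZVP//B3LYP-D3(BJ)/def2-SVP in the gas phase, in electronic energy with zero-point energy, above the separated molecules. Then comes a barrier of 11.6 kcal/mol at ωB97M-V/def2-TZVP//B3LYP-D3(BJ)/def2-SVP in the gas phase, in enthalpy, above the separated molecules. The same saddle point also has a barrier of 24.4 kcal/mol at ωB97M-V/def2-TZVP//B3LYP-D3(BJ)/def2-SVP in the gas phase, in free energy (harmonic, 1 atm), above the separated molecules. Treating the low modes differently gives a barrier of 26.0 kcal/mol at ωB97M-V/def2-TZVP//B3LYP-D3(BJ)/def2-SVP in the gas phase, in free energy (low modes after Grimme, 1 atm), above the separated molecules.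

A standard state is the reference concentration or pressure at which every species is counted in a free energy, and for dissolved species it is a fixed molar concentration. That change of reference gives a barrier of 22.5 kcal/mol at ωB97M-V/def2-TZVP//B3LYP-D3(BJ)/def2-SVP in the gas phase, in free energy (harmonic, 1 M), above the separated molecules. With the low modes treated the other way, the figure is a barrier of 24.1 kcal/mol at ωB97M-V/def2-TZVP//B3LYP-D3(BJ)/def2-SVP in the gas phase, in free energy (low modes after Grimme, 1 M), above the separated molecules.

Now keep the structures and change the method. With the saddle point and the minima on both sides kept as optimised at B3LYP-D3(BJ)/def2-SVP, the barrier in electronic energy above the separated molecules in the gas phase comes to 7.7 kcal/mol at B3LYP-D3(BJ)/def2-SVP, 12.4 kcal/mol at B3LYP-D3(BJ)/def2-TZVP, 10.3 kcal/mol at PBE0-D3(BJ)/def2-TZVP and 11.3 kcal/mol at ωB97M-V/def2-TZVP. With B3LYP-D3(BJ)/def2-SVP as the reference, B3LYP-D3(BJ)/def2-TZVP//B3LYP-D3(BJ)/def2-SVP gives a barrier, counted from the separated molecules, that is 4.7 kcal/mol higher, in electronic energy in the gas phase. With B3LYP-D3(BJ)/def2-SVP as the reference, PBE0-D3(BJ)/def2-TZVP//B3LYP-D3(BJ)/def2-SVP gives a barrier, counted from the separated molecules, that is 2.6 kcal/mol higher, in electronic energy in the gas phase.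

Now for where the step leads. The path ends at a reaction energy of -42.5 kcal/mol at ωB97M-V/def2-TZVP//B3LYP-D3(BJ)/def2-SVP in the gas phase, in electronic energy, between the minima at the two ends of the path. A second method gives a reaction energy of -37.3 kcal/mol at B3LYP-D3(BJ)/def2-SVP in the gas phase, in electronic energy, between the minima at the two ends of the path. The other count gives a reaction energy of -49.6 kcal/mol at ωB97M-V/def2-TZVP//B3LYP-D3(BJ)/def2-SVP in the gas phase, in electronic energy, between the separate, relaxed molecules of the two sides. The blind forecast of -39.0 kcal/mol for the reaction energy in electronic energy between the separate, relaxed molecules of the two sides at ωB97M-V/def2-TZVP//B3LYP-D3(BJ)/def2-SVP in the gas phase came out 10.6 kcal/mol too high.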